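In `CC(C)CC[S:3][O:6][CH2:7][C:5]#[CH:4]>>CC(C)CC[S@@:3]([CH:4]=[C:5]=[CH2:7])=[O:6]` the bond to be made is C4-S3 and the bond to be broken is C7-O6. As drawn, from left to right, this step is a [2,3]-sigmatropic rearrangement of a propargylic sulfenate to an allenyl sulfoxide.

The reactant is an open chain, and the product as drawn holds no ring either. In the reactant the sulfur S3 is divalent, with two single bonds: one to the isopentyl chain and one to O6. That chain is a pair of methylene groups ending in a carbon with two methyl groups; it lies outside the reacting atoms and is drawn unchanged on both sides. O6 is joined by a single bond to C7, a methylene carbon with two hydrogens. C7 is attached to C5, which bears no hydrogen, and C5 is joined by a triple bond to C4, the terminal alkyne carbon with one hydrogen. The reacting atoms thus run in sequence from S3 through O6, C7 and C5 to C4, and S3 and C4, the atoms of the new bond, stand at the two ends of that sequence. At the saddle point the reacting atoms form a ring of five atoms.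

In the same step three further bonds change order. C5-C7 rises to a double bond, O6-S3 rises to a double bond, and C4-C5, a triple bond in the reactant, is a double bond in the product. New in the product is the allene from C4 through C5 to C7, attached through C4 to S3. S3 now bears the isopentyl chain, the doubly bonded O6 and C4, and it is drawn with one defined configuration.

The geometries come from B3LYP-D3(BJ)/def2-SVP; the barriers, electronic energies in the gas phase, count from the reactant at its lowest located minimum. Between M06-2X/def2-TZVP and ωB97M-V/def2-TZVP this step's barrier moves by -1.9 kcal/mol: from 24.6 kcal/mol to 22.7 kcal/mol. The class's own record, 65 steps computed alike: a median move of -1.8 kcal/mol, eight of ten from -2.5 kcal/mol to -1.5 kcal/mol: this step lies inside that span. A next step of this class computed alike: its barrier at M06-2X/def2-TZVP plus the class's median, give or take 0.7 kcal/mol, is what to expect at ωB97M-V/def2-TZVP: it held in eight of ten or more of these steps. For this step the sum is 22.8 kcal/mol and the barrier at ωB97M-V/def2-TZVP 22.7 kcal/mol: 0.1 kcal/mol apart, within the allowance; without the median added the miss is 1.9 kcal/mol; this step is one of the 65 steps counted.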